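`CCOc1cccc[n:2]1.C[CH:4](C)[Br:7]`

Start with what the drawing shows. In the pyridine ring the reacting atom is the nitrogen N2, and the ring carbon right next to it carries an ethoxy group. On the other partner, C4 carries two methyl groups, one hydrogen and the bromine Br7. The reaction as drawn is `CCOc1cccc[n:2]1.C[CH:4](C)[Br:7]>>CCOc1cccc[n+:2]1[CH:4](C)C.[Br-:7]`.

As drawn, from left to right, this step is a Menshutkin-type alkylation of an azine at nitrogen by an alkyl halide. The new bond N2-C4 forms and C4-Br7 breaks in the same step, and two neutral molecules end up as a cation and a bromide anion.

From the structures one would expect the two methyl groups on C4 to make the approach from the back side harder than at a primary carbon. One would also expect the ethoxy group beside N2 to stand in the path of the incoming alkyl group. The forecaster reasoned that the oxygen should pull electron density from the nitrogen, and that its lone pair should give part of it back. It concluded that the barrier should stand above that of a plain pyridine with a primary halide. The forecaster reasoned that a polar medium should help the separated ions most of all. The isopropyl group in the product cation was expected to cost energy against the ethoxy group, while the oxygen lone pair was expected to spread the positive charge and help. The forecaster judged that these two effects should roughly cancel.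

Now to the climb itself. Energies are given in electronic energy at ωB97M-V/def2-TZVP//B3LYP-D3(BJ)/ma-def2-SVP (with p functions on hydrogen) in a conductor-like polarizable continuum model of acetonitrile, unless something else is named, and a barrier is counted from the separated molecules; the geometries were optimised in that medium too. This step faces a 19.7 kcal/mol barrier in electronic energy above the separated molecules at ωB97M-V/def2-TZVP//B3LYP-D3(BJ)/ma-def2-SVP (with p functions on hydrogen) in a conductor-like polarizable continuum model of acetonitrile. The blind forecast of 29.0 kcal/mol for the barrier in electronic energy above the separated molecules at ωB97M-V/def2-TZVP//B3LYP-D3(BJ)/ma-def2-SVP (with p functions on hydrogen) in a conductor-like polarizable continuum model of acetonitrile came out 9.3 kcal/mol too high.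

The same saddle point also has a 22.4 kcal/mol barrier in electronic energy above the complex of the two partners at ωB97M-V/def2-TZVP//B3LYP-D3(BJ)/ma-def2-SVP (with p functions on hydrogen) in a conductor-like polarizable continuum model of acetonitrile. The level used for the geometries gives its own gap between the two zeros. Counted from the complex of the two partners the barrier in electronic energy at B3LYP-D3(BJ)/ma-def2-SVP (with p functions on hydrogen) in a conductor-like polarizable continuum model of acetonitrile is 3.6 kcal/mol higher than counted from the separated molecules. The depth of the complex is no sharp number here: in a double-zeta basis close partners borrow each other's basis functions, and that lowers both the complex and the transition state by a few kcal/mol against the separated molecules.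

Now keep the geometries fixed and change only the method. The barrier in electronic energy above the separated molecules in a conductor-like polarizable continuum model of acetonitrile, always with the saddle point and the minima on both sides as optimised at B3LYP-D3(BJ)/ma-def2-SVP (with p functions on hydrogen), comes to 13.4 kcal/mol at B3LYP-D3(BJ)/ma-def2-SVP (with p functions on hydrogen), 14.8 kcal/mol at B3LYP-D3(BJ)/def2-TZVP, 19.5 kcal/mol at ωB97X-D/def2-TZVP and 19.7 kcal/mol at ωB97M-V/def2-TZVP.

The medium comes last, and the calculation tries three of them. With the first, going from the gas phase to a conductor-like polarizable continuum model of dichloromethane at B3LYP-D3(BJ)/ma-def2-SVP (with p functions on hydrogen), both on the geometries optimised in a conductor-like polarizable continuum model of acetonitrile, in electronic energy, lowers the barrier, counted from the separated molecules, by 9.4 kcal/mol. With the second, going from the gas phase to a conductor-like polarizable continuum model of acetonitrile at B3LYP-D3(BJ)/ma-def2-SVP (with p functions on hydrogen), both on the geometries optimised in a conductor-like polarizable continuum model of acetonitrile, in electronic energy, lowers the barrier, counted from the separated molecules, by 10.7 kcal/mol. With the third, going from the gas phase to a conductor-like polarizable continuum model of water at B3LYP-D3(BJ)/ma-def2-SVP (with p functions on hydrogen), both on the geometries optimised in a conductor-like polarizable continuum model of acetonitrile, in electronic energy, lowers the barrier, counted from the separated molecules, by 10.9 kcal/mol.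

Where does the step lead? The step has a reaction energy of -15.5 kcal/mol in electronic energy between the minima at the two ends of the path at ωB97M-V/def2-TZVP//B3LYP-D3(BJ)/ma-def2-SVP (with p functions on hydrogen) in a conductor-like polarizable continuum model of acetonitrile. It also shows a reaction energy of -18.9 kcal/mol in electronic energy between the minima at the two ends of the path at B3LYP-D3(BJ)/ma-def2-SVP (with p functions on hydrogen) in a conductor-like polarizable continuum model of acetonitrile. It reaches a reaction energy of -14.1 kcal/mol in electronic energy between the separate, relaxed molecules of the two sides at ωB97M-V/def2-TZVP//B3LYP-D3(BJ)/ma-def2-SVP (with p functions on hydrogen) in a conductor-like polarizable continuum model of acetonitrile. The blind forecast of -2.0 kcal/mol for the reaction energy in electronic energy between the separate, relaxed molecules of the two sides at ωB97M-V/def2-TZVP//B3LYP-D3(BJ)/ma-def2-SVP (with p functions on hydrogen) in a conductor-like polarizable continuum model of acetonitrile came out 12.1 kcal/mol too high.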